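`CC(=O)N(C)[C:8]1=[C:3](C)[CH2:4]C[CH2:7]1`

C8 carries a nitrogen that also holds a methyl group and an acetyl group. C3, the other end of the ring double bond, carries a plain methyl group. Beside these two sit the reacting carbons: C4 is bonded to C3 and C7 is bonded to C8, each a ring methylene, with one more ring methylene between them. The step takes one hydrogen from each of the two: `CC(=O)N(C)[C:8]1=[C:3](C)[CH2:4]C[CH2:7]1>>CC(=O)N(C)[C:8]1=[CH:7]C[CH:4]=[C:3]1C.[H][H]`. The step drawn here, read from left to right, is a loss of dihydrogen from a five-membered ring (a 1,4-elimination across the ring).

Set the two sides against each other and the bookkeeping is plain. H4-C4 breaks, C7-H7 breaks, and H4-H7 forms. In the ring, C4-C3 rises to a double bond, C8-C7 rises to a double bond, and C3-C8 drops to a single bond. The ring comes out with two double bonds, and a hydrogen molecule leaves.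

Anyone planning around this ring has three plain questions. How much energy does it take to get both hydrogens off in this step? What does the step cost from one side to the other? And how far does each number differ when another level of theory is asked about the same structures?

The saddle point and the minima on both sides were optimised at B3LYP-D3(BJ)/def2-SVP, and every other level here is a single point on those structures. Here the level is B3LYP-D3(BJ)/def2-SVP in the gas phase, energies are told in electronic energy and a barrier is measured from the reactant at its lowest located minimum, save where something else is named. The ring has to get over a barrier of 62.0 kcal/mol at B3LYP-D3(BJ)/def2-SVP in the gas phase, in electronic energy, above the reactant at its lowest located minimum. From one side to the other, the step carries a 34.0 kcal/mol reaction energy at B3LYP-D3(BJ)/def2-SVP in the gas phase, in electronic energy, between the separate, relaxed molecules of the two sides.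

How high is the same saddle point at B3LYP-D3(BJ)/def2-TZVP? The calculation gives a barrier of 62.5 kcal/mol at B3LYP-D3(BJ)/def2-TZVP//B3LYP-D3(BJ)/def2-SVP in the gas phase, in electronic energy, above the reactant at its lowest located minimum. For the step as a whole there is a 31.3 kcal/mol reaction energy at B3LYP-D3(BJ)/def2-TZVP//B3LYP-D3(BJ)/def2-SVP in the gas phase, in electronic energy, between the separate, relaxed molecules of the two sides. Set against B3LYP-D3(BJ)/def2-SVP, B3LYP-D3(BJ)/def2-TZVP//B3LYP-D3(BJ)/def2-SVP moves the barrier, counted from the reactant at its lowest located minimum, by 0.5 kcal/mol: the two values count as about the same; both barriers are in electronic energy in the gas phase.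

Now a second functional on that same basis set: what does PBE0-D3(BJ)/def2-TZVP say? The ring there faces a barrier of 62.4 kcal/mol at PBE0-D3(BJ)/def2-TZVP//B3LYP-D3(BJ)/def2-SVP in the gas phase, in electronic energy, above the reactant at its lowest located minimum. The two sides of the step stand apart by a 35.9 kcal/mol reaction energy at PBE0-D3(BJ)/def2-TZVP//B3LYP-D3(BJ)/def2-SVP in the gas phase, in electronic energy, between the separate, relaxed molecules of the two sides. Set against B3LYP-D3(BJ)/def2-SVP, PBE0-D3(BJ)/def2-TZVP//B3LYP-D3(BJ)/def2-SVP moves the barrier, counted from the reactant at its lowest located minimum, by 0.4 kcal/mol: the two values count as about the same; both barriers are in electronic energy in the gas phase.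

Last, on the same structures again, the saddle point stands at a barrier of 66.7 kcal/mol at B3LYP/6-31G(d)//B3LYP-D3(BJ)/def2-SVP in the gas phase, in electronic energy, above the reactant at its lowest located minimum. The step as a whole comes out with a 32.8 kcal/mol reaction energy at B3LYP/6-31G(d)//B3LYP-D3(BJ)/def2-SVP in the gas phase, in electronic energy, between the separate, relaxed molecules of the two sides. Set against B3LYP-D3(BJ)/def2-SVP, B3LYP/6-31G(d)//B3LYP-D3(BJ)/def2-SVP raises the barrier, counted from the reactant at its lowest located minimum, by 4.7 kcal/mol; both barriers are in electronic energy in the gas phase.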